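`CC(C)[C:4]#[N+:8][N-:3][C:7](C)=[C:10](C)[CH3:2]`

Take the drawing with me and begin at the nitrile carbon, C4. You see an isopropyl group on it and a triple bond from it to N8, which carries the positive formal charge. Along the chain comes N3 with the negative formal charge, and N3 is bonded to C7. On C7 you find a methyl group and a double bond to C10. C10 carries two methyl groups, the carbon of one of them is C2, and one of the three hydrogens on C2 is named H2.

Here is the step as drawn: `CC(C)[C:4]#[N+:8][N-:3][C:7](C)=[C:10](C)[CH3:2]>>CC(C)/[CH:4]=[N:8]/[N:3]=[C:7](/C)[C:10](C)=[CH2:2]`.

The step drawn here, read from left to right, is a [1,6] shift of hydrogen from a methyl group, cis to the dipole on the far carbon of the vinyl group, to the nitrile carbon of an N-vinyl nitrile imine, giving an azine. This shift is one of two rival steps of this nitrile imine, and this calculation does not show it to beat the other, ring closure to a 4H-pyrazole.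

Now compare the two sides of the drawing, and you can name the bonds at stake. H2-C4 forms and H2-C2 breaks, so H2 passes from C2 to C4. On the right, C4 holds the former H2 beside its isopropyl group, and C2 stands as a methylene end. C2-C10 is single on the left and double on the right. C7-N3 is also single on the left and double on the right. C10-C7 is double on the left and single on the right, and N8-C4 is triple on the left and double on the right. N3-N8 is drawn single on both sides, and the formal charges on N3 and N8 are gone on the right.

You need two conventions for the walk along the path. Unless something else is named, an energy here is an electronic energy at B3LYP-D3(BJ)/def2-SVP in the gas phase and a barrier is counted from the minimum at the reactant end of the path. The charges are IAO charges and the bond orders are of Wiberg's kind, in the IAO basis.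

Fix your eye on H2 and on the two carbons C4 and C2. Where does H2 stand near the start of the stretch in which the bonds change? At 1% of the stretch of the path in which the bonds change, the electronic energy at B3LYP-D3(BJ)/def2-SVP in the gas phase is 9.0 kcal/mol above the minimum at the reactant end of the path, with H2-C4 at 2.01 Å (bond order 0.05), H2-C2 at 1.11 Å (0.90).

Now turn to the saddle point of the path. Where does the transition state lie? The transition state is reached at 49% of the stretch of the path in which the bonds change. And how high does it stand? The climb comes out as a 19.3 kcal/mol barrier at B3LYP-D3(BJ)/def2-SVP in the gas phase, in electronic energy, above the minimum at the reactant end of the path. Right beside it stands a 22.3 kcal/mol barrier at ωB97M-V/def2-TZVP//B3LYP-D3(BJ)/def2-SVP in the gas phase, in electronic energy, above the minimum at the reactant end of the path. Is this transition state early or late? Early or late is judged here by the bond orders: on average the two forming and breaking bonds have come 45% of their way at the transition state (early under 40%, late over 60%), which makes it central; the place on the way, in per cent of the stretch, is a second measure.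

Look once more at H2 between C4 and C2, here at the saddle point. At 49% of the stretch of the path in which the bonds change, the electronic energy at B3LYP-D3(BJ)/def2-SVP in the gas phase is 19.3 kcal/mol above the minimum at the reactant end of the path, with H2-C4 at 1.39 Å (bond order 0.41), H2-C2 at 1.33 Å (0.51). From the point at 49% of that stretch the energy has 43.5 kcal/mol yet to fall to the minimum at the product end of the path. Across the step the calculation gives a -24.2 kcal/mol reaction energy at B3LYP-D3(BJ)/def2-SVP in the gas phase, in electronic energy, between the minima at the two ends of the path.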